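`COC(=O)[C@@H:7]([CH3:5])[O:6][C:1](SC)=[S:3]>>COC(=O)[CH:7]=[CH2:5].CS[C:1](=[O:6])[SH:3]`

`CS[C:1](=[S:3])[O:6][C@H:7](C#N)[CH3:5]>>CS[C:1]([SH:3])=[O:6].N#C[CH:7]=[CH2:5]`

Taken from left to right as drawn, the one reaction is a Chugaev elimination and so is the other.

The single change between the two structures is one group on C7: the 1-(methoxycarbonyl)ethyl member has a methoxycarbonyl group there, and the 1-cyanoethyl member has a cyano group. Each left-hand side is a single molecule, in which C1 bears a thione sulfur, S3, and is joined through O6 to C7, and C7 carries the methyl carbon C5, one of whose hydrogens is H5. Each right-hand side is a pair of molecules. One of the pair is identical in the two reactions: C1 bears a carbonyl oxygen, O6, and a thiol sulfur, S3, which holds the former H5. The other is an alkene built on C5 and C7, methyl acrylate in the 1-(methoxycarbonyl)ethyl member and acrylonitrile in the 1-cyanoethyl member. In both reactions H5-S3 forms, H5-C5 breaks, and C7-O6 breaks. C5-C7 rises to a double bond, O6-C1 rises to a double bond, and C1-S3 drops to a single bond. On the left-hand side the changed group stands on C7, an atom whose bonds change, bonded to O6 and C5. On the right-hand side it stands on C7 as well, an end of the new double bond to C5.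

Lower means further towards the negative; at 1.0 kcal/mol or less apart, two reaction energies are too close to call; the four reaction energies are electronic energies, computed for the gas phase; reactants and products keep the structures optimised at B3LYP-D3(BJ)/def2-SVP, at whichever level their energy is computed; right-hand side less left-hand side, taken between the separate, relaxed molecules of the two sides: that is either member's reaction energy. At M06-2X/def2-TZVP the reaction energy of the 1-(methoxycarbonyl)ethyl member is 13.0 kcal/mol and that of the 1-cyanoethyl member 9.7 kcal/mol; the difference comes to 3.3 kcal/mol, and the lower value belongs to the 1-cyanoethyl member. Taken at ωB97M-V/def2-TZVP, the reaction energy is 12.0 kcal/mol in the 1-(methoxycarbonyl)ethyl member's case and 8.8 kcal/mol in the 1-cyanoethyl member's; the 1-cyanoethyl member's reaction energy is the lower of the two, by 3.2 kcal/mol. Run the 1-cyanoethyl member's reaction forwards and the 1-(methoxycarbonyl)ethyl member's backwards, on paper: the energy of that exchange is the 1-cyanoethyl member's reaction energy less the 1-(methoxycarbonyl)ethyl member's. From M06-2X/def2-TZVP to ωB97M-V/def2-TZVP, -1.0 kcal/mol is the shift of the 1-(methoxycarbonyl)ethyl member's reaction energy and -0.9 kcal/mol that of the 1-cyanoethyl member's; with its sign, the difference is -3.3 kcal/mol before and -3.2 kcal/mol after the change, 0.1 kcal/mol apart. The count for this class covers 74 pairs built from 90 reactions: a reaction energy shifts by 0.9 kcal/mol in the median, a difference by 0.3 kcal/mol (sizes only); eight in ten differences change by 0.6 kcal/mol at most; of 59 pairs with a lower member at M06-2X/def2-TZVP, that member is still the lower at ωB97M-V/def2-TZVP in 57, the other one in none, and the call is too close in 2; this pair is part of that count. Given a further pair from this class, no correction is applied: the difference at M06-2X/def2-TZVP is taken over at ωB97M-V/def2-TZVP, and eight times out of ten that misses by 0.6 kcal/mol or less; the ranking is kept in 57 of 59 ranked pairs; one reaction energy alone shifts by 0.9 kcal/mol in the median, at least double the 0.3 kcal/mol of a difference; agreement between the two settings is counted; the accuracy of either level is a separate matter. This pair: a change of 0.1 kcal/mol in the difference, within the 0.6 kcal/mol that covers eight pairs in ten; the ranking is the same both times: the 1-cyanoethyl member lies lower at M06-2X/def2-TZVP and at ωB97M-V/def2-TZVP.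

How often such an estimate holds was counted on some computed cases of the class; for further cases it may hold less often.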